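Which groups sit on the reacting atoms? In `F[C:9](=[CH2:8])/[CH:6]=[CH:5]/CCC/[CH:7]=[CH:4]/F>>F[C:9]1=[CH:6][C@H:5]2CCC[C@@H:7]2[C@@H:4](F)[CH2:8]1`, one fluorine stands on C9 and another on C4. C8 is a bare methylene end, and a chain of three methylene carbons ties C5 to C7.

As drawn, from left to right, this step is an intramolecular Diels-Alder reaction.

What has to change? Two bonds form, C8-C4 and C5-C7. C9-C6 rises to a double bond. C8-C9 drops to a single bond, C6-C5 drops to a single bond, and C4-C7 drops to a single bond. The product `FC1=C[C@H]2CCC[C@@H]2[C@@H](F)C1` holds a five-membered ring fused to a six-membered ring. At the saddle point the ring fusion is trans.

What might the structures alone promise? The forecaster reasoned that the fluorine on C9 would only mildly perturb the diene. It reasoned that the fluorine on C4 would leave the dienophile close to an unactivated alkene. The forecaster expected the barrier of a plain diene and a simple alkene. The short tether was expected to raise it somewhat, because the tether must twist to reach across the diene. The trans fusion was thought to add a further cost. For the overall energy, the forecaster reasoned that turning two pi bonds into two sigma bonds should release a great deal. It expected the fluorine at C4 to add a bit by moving onto a saturated carbon. It also expected the trans fusion to take some of that back.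

How high is the barrier? Unless something else is named, barriers are counted from the reactant at its lowest located minimum and given in electronic energy, in the gas phase, at ωB97M-V/def2-TZVP//B3LYP-D3(BJ)/def2-SVP. The calculation finds a 32.6 kcal/mol barrier at ωB97M-V/def2-TZVP//B3LYP-D3(BJ)/def2-SVP in the gas phase, in electronic energy, above the reactant at its lowest located minimum. The blind forecast of 28.0 kcal/mol for the barrier in electronic energy above the reactant at its lowest located minimum at ωB97M-V/def2-TZVP//B3LYP-D3(BJ)/def2-SVP in the gas phase lies 4.6 kcal/mol under the calculated value.

Where else can the count begin? The reactant end of the path is a minimum of its own. From there the climb comes to a 29.2 kcal/mol barrier at ωB97M-V/def2-TZVP//B3LYP-D3(BJ)/def2-SVP in the gas phase, in electronic energy, above the minimum at the reactant end of the path.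

What does the level do on fixed structures? Level after level on the same structures (the saddle point and the minima on both sides, from B3LYP-D3(BJ)/def2-SVP), the barrier in electronic energy above the reactant at its lowest located minimum in the gas phase reads 28.3 kcal/mol at B3LYP-D3(BJ)/def2-SVP, 26.2 kcal/mol at PBE0-D3(BJ)/def2-SVP, 27.7 kcal/mol at PBE0-D3(BJ)/def2-TZVP and 32.6 kcal/mol at ωB97M-V/def2-TZVP. In electronic energy in the gas phase, the change from B3LYP-D3(BJ)/def2-SVP to PBE0-D3(BJ)/def2-SVP//B3LYP-D3(BJ)/def2-SVP lowers the barrier, counted from the reactant at its lowest located minimum, by 2.1 kcal/mol. In electronic energy in the gas phase, the change from B3LYP-D3(BJ)/def2-SVP to PBE0-D3(BJ)/def2-TZVP//B3LYP-D3(BJ)/def2-SVP moves the barrier, counted from the reactant at its lowest located minimum, by 0.6 kcal/mol: the two values count as about the same.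

What does a continuum solvent do? At B3LYP-D3(BJ)/def2-SVP, in electronic energy, a conductor-like polarizable continuum model of acetonitrile in place of the gas phase moves the barrier, counted from the reactant at its lowest located minimum, by 0.5 kcal/mol: the two values count as about the same. Alongside it, at B3LYP-D3(BJ)/def2-SVP, in electronic energy, the SMD (solvation model based on density) continuum model of acetonitrile in place of the gas phase lowers the barrier, counted from the reactant at its lowest located minimum, by 1.1 kcal/mol. At B3LYP-D3(BJ)/def2-SVP, in electronic energy, a conductor-like polarizable continuum model of toluene in place of the gas phase moves the barrier, counted from the reactant at its lowest located minimum, by 0.2 kcal/mol: the two values count as about the same. A second model completes the set: at B3LYP-D3(BJ)/def2-SVP, in electronic energy, the SMD (solvation model based on density) continuum model of toluene in place of the gas phase moves the barrier, counted from the reactant at its lowest located minimum, by 0.4 kcal/mol: the two values count as about the same.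

Where does the step lead? The step ends with a reaction energy of -38.1 kcal/mol at ωB97M-V/def2-TZVP//B3LYP-D3(BJ)/def2-SVP in the gas phase, in electronic energy, between the reactant and the product, each at its lowest located minimum. The blind forecast of -34.0 kcal/mol for the reaction energy in electronic energy between the reactant and the product, each at its lowest located minimum at ωB97M-V/def2-TZVP//B3LYP-D3(BJ)/def2-SVP in the gas phase lies 4.1 kcal/mol over the calculated value. Its path shows a reaction energy of -41.5 kcal/mol at ωB97M-V/def2-TZVP//B3LYP-D3(BJ)/def2-SVP in the gas phase, in electronic energy, between the minima at the two ends of the path. Its path also shows a reaction energy of -36.9 kcal/mol at B3LYP-D3(BJ)/def2-SVP in the gas phase, in electronic energy, between the minima at the two ends of the path.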